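Question: for the shift of the ethynyl group in `C#[C:2]/[O+:5]=[C:1](/N)[NH:8][O-:3]` from one oxygen to the other, how high is the barrier at each of the three levels applied to the optimised saddle point and its two minima?

Answer. The bonds change within a ring of five atoms at the saddle point: C2, O5, C1, N8 and O3. With labels the reaction is `C#[C:2]/[O+:5]=[C:1](/N)[NH:8][O-:3]>>C#[C:2][O:3][NH:8][C:1](N)=[O:5]`. In the reactant `C#[C:2]/[O+:5]=[C:1](/N)[NH:8][O-:3]` the alkyne carbon C2 is bonded to O5, which carries a formal positive charge and is drawn with a double bond to C1. C1 bears an amino group and is bonded to N8, and N8 carries a hydrogen and the formally negative O3. The chain O5, C1, N8, O3 links the oxygen that holds C2 with the oxygen that is to receive it. One bond forms, O3-C2, and one bond breaks, C2-O5. The product `C#[C:2][O:3][NH:8][C:1](N)=[O:5]` has no formal charges as drawn: O5 is now a carbonyl oxygen on C1, and C2 hangs on O3, which stays bonded to N8.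

Two things are open. How high does the saddle point lie above the reactant minimum? And by how much does that number differ from level to level when the structures are kept as they were optimised? The convention comes before any energy: barriers are counted from the minimum at the reactant end of the path; unless something else is named they are given in electronic energy, in the gas phase, at B3LYP-D3(BJ)/def2-SVP.

At the level of the geometries the step has a barrier in electronic energy above the minimum at the reactant end of the path at B3LYP-D3(BJ)/def2-SVP in the gas phase that comes to 16.9 kcal/mol. The energy change of the step is a reaction energy of -32.1 kcal/mol in electronic energy between the minima at the two ends of the path at B3LYP-D3(BJ)/def2-SVP in the gas phase.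

The second level comes next. The single points then give a barrier in electronic energy above the minimum at the reactant end of the path at B3LYP/def2-SVP//B3LYP-D3(BJ)/def2-SVP in the gas phase that comes to 16.9 kcal/mol. Between the two minima there is a reaction energy of -32.1 kcal/mol in electronic energy between the minima at the two ends of the path at B3LYP/def2-SVP//B3LYP-D3(BJ)/def2-SVP in the gas phase. What separates the names of these two levels has its own entry: at B3LYP-D3(BJ)/def2-SVP, in electronic energy, the D3(BJ) dispersion term moves the barrier, counted from the minimum at the reactant end of the path, by 0.1 kcal/mol, which counts as about the same.

The third level differs in both parts of its name. For the two ends of the path it yields a reaction energy of -36.0 kcal/mol in electronic energy between the minima at the two ends of the path at ωB97M-V/def2-TZVP//B3LYP-D3(BJ)/def2-SVP in the gas phase. The climb to the saddle point comes out as a barrier in electronic energy above the minimum at the reactant end of the path at ωB97M-V/def2-TZVP//B3LYP-D3(BJ)/def2-SVP in the gas phase that comes to 13.9 kcal/mol. For the difference, set against B3LYP-D3(BJ)/def2-SVP, ωB97M-V/def2-TZVP//B3LYP-D3(BJ)/def2-SVP lowers the barrier, counted from the minimum at the reactant end of the path, by 2.9 kcal/mol, both in electronic energy in the gas phase.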